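Look at what sits on the reacting atoms in `[CH:4]#[N+:2][NH-:7].COC(=O)O[CH:5]=[C:8](C)C>>COC(=O)O[C@@H:5]1[NH:7][N:2]=[CH:4][C:8]1(C)C`. In the first molecule, C4 carries one hydrogen and a triple bond to N2. N2 bears the formal plus charge, and N7 bears one hydrogen and the formal minus charge. In the second molecule, C5 carries one hydrogen and the oxygen of the methyl carbonate group, while C8 carries two methyl groups. What has to change? C4-C8 forms and N7-C5 forms. C8-C5 drops to a single bond, and C4-N2, drawn triple on the left, is drawn double on the right. The ring on the right has five atoms: C5, N7, N2, C4 and C8.

The step drawn here, read from left to right, is a 1,3-dipolar cycloaddition of a nitrile imine to an alkene.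

How high is the saddle point on the way to that ring? How much energy lies between the two sides? And how far do these numbers differ from level to level? The saddle point and the minima on both sides were optimised at B3LYP-D3(BJ)/def2-SVP, and every other level you meet here is a single point on those structures. The level is B3LYP-D3(BJ)/def2-SVP in the gas phase, the energies are given in electronic energy and a barrier is counted from the separated molecules, unless something else is named. The calculation gives a barrier of 7.8 kcal/mol in electronic energy above the separated molecules at B3LYP-D3(BJ)/def2-SVP in the gas phase. Across the whole step stands a -65.0 kcal/mol reaction energy in electronic energy between the separate, relaxed molecules of the two sides at B3LYP-D3(BJ)/def2-SVP in the gas phase.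

What do you get from B3LYP/def2-SVP on the same structures? Its single point yields a barrier of 15.1 kcal/mol in electronic energy above the separated molecules at B3LYP/def2-SVP//B3LYP-D3(BJ)/def2-SVP in the gas phase. Beside that barrier stands a -57.8 kcal/mol reaction energy in electronic energy between the separate, relaxed molecules of the two sides at B3LYP/def2-SVP//B3LYP-D3(BJ)/def2-SVP in the gas phase. With B3LYP-D3(BJ)/def2-SVP as the reference, B3LYP/def2-SVP//B3LYP-D3(BJ)/def2-SVP gives a barrier, counted from the separated molecules, that is 7.3 kcal/mol higher, in electronic energy in the gas phase.

Now ωB97X-D/def2-SVP, with the same basis set: what comes out there? This single point yields a barrier of 10.9 kcal/mol in electronic energy above the separated molecules at ωB97X-D/def2-SVP//B3LYP-D3(BJ)/def2-SVP in the gas phase. For the whole step you read a -74.0 kcal/mol reaction energy in electronic energy between the separate, relaxed molecules of the two sides at ωB97X-D/def2-SVP//B3LYP-D3(BJ)/def2-SVP in the gas phase. With B3LYP-D3(BJ)/def2-SVP as the reference, ωB97X-D/def2-SVP//B3LYP-D3(BJ)/def2-SVP gives a barrier, counted from the separated molecules, that is 3.1 kcal/mol higher, in electronic energy in the gas phase.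

And M06-2X/def2-TZVP, where functional and basis set both differ? On the same structures, the step shows a barrier of 13.0 kcal/mol in electronic energy above the separated molecules at M06-2X/def2-TZVP//B3LYP-D3(BJ)/def2-SVP in the gas phase. Its two sides are separated by a -67.7 kcal/mol reaction energy in electronic energy between the separate, relaxed molecules of the two sides at M06-2X/def2-TZVP//B3LYP-D3(BJ)/def2-SVP in the gas phase. With B3LYP-D3(BJ)/def2-SVP as the reference, M06-2X/def2-TZVP//B3LYP-D3(BJ)/def2-SVP gives a barrier, counted from the separated molecules, that is 5.2 kcal/mol higher, in electronic energy in the gas phase.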